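How high is the barrier when a methyl group moves from an amine nitrogen onto a carbon-carbon double bond, and what does the transition state look like?

Begin with the forecaster's position. It could see the two structures and the bonds that change, and it could see no number of the calculation. Let us read the structures as it did. The reaction as drawn is `C[N:6](C)[CH3:7].N/[CH:8]=[CH:2]\O>>C[N:6](C)[CH:2](O)[CH:8](N)[CH3:7]`. Partner A is `C[N:6](C)[CH3:7]`, which bears N6 and C7, and partner B is `N/[CH:8]=[CH:2]\O`, which bears C2 and C8. N6 carries three methyl groups, and C7 is one of them. C2 and C8 are joined by a double bond, with a hydroxyl group on C2 and an amino group on C8. Two bonds form, C7-C8 and N6-C2, while C7-N6 breaks and C2-C8 drops to a single bond. The four atoms C7, N6, C2 and C8 make up the reacting ring of the transition state.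

From this picture the forecaster reasoned that nothing would assist the shift. It expected no catalyst and no proton shuttle to help. It argued that a saturated carbon would bridge two atoms poorly. The forecaster thought that the four-membered arrangement would force poor overlap between the breaking and forming bonds. The substituents on the double bond should help only a little, the forecaster judged, and it reasoned that the cost of moving the methyl group would outweigh them. The forecaster concluded with a figure for the barrier on that reasoning. The step was expected to be near thermoneutral, and the forecaster inferred a central transition state from that. The methyl group should sit roughly midway between N6 and C8, with the breaking bond somewhat shorter than the forming one.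

Now take the geometry of the calculation, bond by bond. The bond to the leaving methyl group starts with C7-N6 measuring 1.44 Å at the reactant end of the path and stands with C7-N6 measuring 1.97 Å at the transition state. The forecast of 2.05 Å for C7-N6 came out 0.08 Å too long, which counts as a hit. The new carbon-carbon bond finishes with C7-C8 measuring 1.53 Å at the product end of the path, and the optimised structure has C7-C8 measuring 2.44 Å at the transition state. The forecast of 2.15 Å for C7-C8 came out 0.29 Å too short. The other new bond shows N6-C2 measuring 1.53 Å, and the path ends with N6-C2 measuring 1.46 Å at the product end of the path. The saddle point itself has a single imaginary frequency of 570i cm-1, and C7-N6 makes up 76% of the stretching of the three forming and breaking bonds in the imaginary mode.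

How far has each bond come? Bond orders are Wiberg bond orders in the IAO basis and charges are IAO charges, at B3LYP-D3(BJ)/def2-SVP. The structure carries an N6-C2 bond order of 0.85 at the transition state, a C7-C8 bond order of 0.43 and a C7-N6 bond order of 0.49. N6-C2 has covered 86% of the way to its product bond order, and C7-C8 has covered 43% of the way to its product bond order. C7-N6 has covered 53% of the way to its product bond order. The three forming and breaking bonds have made 61% of their change in bond order on average. The blind forecast that the transition state would be central does not hold: this is a late transition state. Along the path the bonds change in one stage, and along the path N6-C2 changes before C7-C8.

Next, where does the charge go? Partner A has given up 0.24 e of charge at the transition state, and partner B has taken up 0.24 e of charge at the transition state. N6 starts with a charge of -0.22 e on N6 at the reactant end of the path and arrives at a charge of -0.08 e on N6 at the transition state. C8 starts with a charge of -0.18 e on C8 at the reactant end of the path and arrives at a charge of -0.33 e on C8 at the transition state. On the orbitals, the gap from the HOMO of partner B to the LUMO of partner A at B3LYP-D3(BJ)/def2-SVP, 7.3 eV, is larger than the gap from the HOMO of partner A to the LUMO of partner B at B3LYP-D3(BJ)/def2-SVP, 6.8 eV.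

That leaves the energies. Unless something else is named, an energy here is an electronic energy at M06-2X/def2-TZVP on geometries from B3LYP-D3(BJ)/def2-SVP in the gas phase, and a barrier is counted from the complex of the two partners. Over the whole step the calculation has a reaction energy of -23.6 kcal/mol in electronic energy between the minima at the two ends of the path at M06-2X/def2-TZVP//B3LYP-D3(BJ)/def2-SVP in the gas phase. At this level and between these minima, the step runs further downhill than the near-thermoneutral one that the forecaster expected. What does the climb consist of? The 51.2 kcal/mol of electronic energy to distort partner A, the 45.6 kcal/mol of electronic energy to distort partner B and the electronic interaction energy of -22.1 kcal/mol between them add up to the barrier of 74.7 kcal/mol in electronic energy above the separated molecules at B3LYP-D3(BJ)/def2-SVP in the gas phase. Last comes an 83.5 kcal/mol barrier in electronic energy above the complex of the two partners at M06-2X/def2-TZVP//B3LYP-D3(BJ)/def2-SVP in the gas phase. The blind forecast of 62.0 kcal/mol for the barrier in electronic energy above the complex of the two partners at M06-2X/def2-TZVP//B3LYP-D3(BJ)/def2-SVP in the gas phase came out 21.5 kcal/mol too low.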